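As drawn in `C/[CH:8]=[C:1](N)\[N:9]=[CH:7]\C>>C[CH:8]1[C:1](N)=[N:9][CH:7]1C`, C8 bears a methyl group and one hydrogen, C7 likewise bears a methyl group and one hydrogen, C1 bears an amino group, and N9 links C1 to C7. In this step, as in every member of its class, a carbon-carbon bond forms, a carbon-nitrogen single bond becomes a double bond, a carbon-carbon double bond becomes a single bond and a carbon-nitrogen double bond becomes a single bond; the members are steps that start from one molecule, all from a public data set and recomputed here. In the steps of one class the same bonds change and the same ones share an atom; the members have at most 10 non-hydrogen atoms. The reactant is an open chain with two double bonds, C1-C8 and C7-N9, joined through the single bond C1-N9, and the amino nitrogen on C1 lies outside that chain. The drawing fixes both double bonds: the methyl group on C8 stands on the same side of C1-C8 as N9, and the methyl group on C7 stands across C7-N9 from C1. Between the chain ends, C7-C8 forms, while C1-C8 drops to a single bond, C1-N9 rises to a double bond and C7-N9 drops to a single bond. At the saddle point the reacting atoms form a ring of four atoms. The product is a four-membered ring of three carbons and one nitrogen, in which C1 bears the amino group and a double bond to N9, while C7 and C8 each bear a methyl group, a hydrogen and the new bond. The drawing of the product leaves the configuration at C7 and C8 open. On geometries from B3LYP-D3(BJ)/def2-SVP throughout: electronic energies in the gas phase, with barriers from the minimum at the reactant end of the path. At M06-2X/def2-TZVP this step's barrier is 36.3 kcal/mol, at ωB97M-V/def2-TZVP 34.8 kcal/mol: a move by -1.5 kcal/mol. In its class, 289 steps computed alike, the same change comes to -2.1 kcal/mol in the median and to between -2.8 kcal/mol and -1.5 kcal/mol in eight of ten: this step lies at the upper edge of that span. Take the barrier at M06-2X/def2-TZVP of a next step computed alike and add the median of its class; the barrier at ωB97M-V/def2-TZVP should lie within 0.7 kcal/mol of that: the sum lay that near in eight of ten or more of the steps counted. With nothing added this step's barriers at M06-2X/def2-TZVP and at ωB97M-V/def2-TZVP lie 1.5 kcal/mol apart; adding the median gives 34.2 kcal/mol and leaves 0.6 kcal/mol: within the allowance. This step belongs to the 289 steps counted.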